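How should I read `CC(C)/[CH:5]=[S+:2]/[O-:7].C[C:9](C)=[CH:6]C=O>>CC(C)[C@@H:5]1[S:2][O:7][C@@H:6](C=O)[C:9]1(C)C`: which bonds change, and how high is the barrier?

Start with the bonds. C5-C9 and O7-C6 are the two new bonds. C5-S2 drops to a single bond, and C9-C6 drops to a single bond. S2-O7 stands as a single bond on both sides of the arrow.

Now take the partners in turn. One partner, `CC(C)/[CH:5]=[S+:2]/[O-:7]`, brings a chain of three reacting atoms: C5, S2 and O7. C5 carries one hydrogen and the isopropyl group and is doubly bonded to S2. S2 bears a formal positive charge, and O7, singly bonded to S2, bears a formal negative charge. So C5 and O7 are the two ends of the chain, with S2 in the middle.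

The other partner, `C[C:9](C)=[CH:6]C=O`, brings two reacting atoms, C9 and C6, joined by a double bond. C9 carries two methyl groups, and C6 carries one hydrogen and the aldehyde group. The carbon-oxygen double bond of that aldehyde group stands unchanged in the product as drawn.

Put the ends together: C5 meets C9, and O7 meets C6. The product, `CC(C)[C@@H:5]1[S:2][O:7][C@@H:6](C=O)[C:9]1(C)C`, has a drawn ring of five atoms, running C5, S2, O7, C6, C9 and back to C5. The formal charges are gone from it, and S2 is neutral, with one single bond to C5 and one to O7. C5 and C6 are stereocentres as drawn, and each keeps its hydrogen.

At the saddle point the reacting atoms form a ring of five atoms, and the arrangement is exo, with the aldehyde's carbonyl group s-cis to the reacting C9-C6 double bond. The height of that saddle point comes next.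

Each number in a solvent rests on single points at the gas-phase geometries, in electronic energy at B3LYP-D3(BJ)/def2-SVP, and is set against the gas phase; the barrier is counted from the complex of the two partners; up to 0.5 kcal/mol counts as about the same. The calculation gives a barrier of 20.2 kcal/mol in the gas phase. For acetonitrile, the conductor-like model raises the barrier by 1.2 kcal/mol; SMD raises it by 0.7 kcal/mol. In the product, C6 is the ring atom that bears the aldehyde group. For toluene, the conductor-like model raises the barrier by 0.6 kcal/mol; SMD raises it by 0.5 kcal/mol: the second counts as about the same as in the gas phase. In the conductor-like model the barrier comes out 0.6 kcal/mol higher in acetonitrile than in toluene. The charges are IAO charges. The labelled atoms as drawn are C5, S2 and O7 of the one partner and C9 and C6 of the other; at them C5-C9 and O7-C6 form, and C5-S2 and C9-C6 drop to single bonds. Signs aside, the labelled atoms bear 0.60 e less charge at the transition state than at the reactant end of the path. Of every 100 steps computed alike whose labelled atoms bear over 0.10 e less charge, signs aside, at the transition state, acetonitrile in the conductor-like model lowers the barrier in 31, leaves it about the same in 35 and raises it in 34: this step is one of the 34 with the higher barrier; in SMD acetonitrile raises this step's barrier. A basis as small as def2-SVP describes oxidised sulfur poorly. With the geometries unchanged, a better level, ωB97M-V/def2-TZVP, gives this step a gas-phase barrier of 28.8 kcal/mol.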